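`CC(C)[S@:1]([CH2:4][CH:3]=[CH2:9])=[N:2]C(=O)C(F)(F)F`

I start with what is drawn. S1 carries an isopropyl group and the allyl chain through C4, and it is double-bonded to N2. N2 carries a trifluoroacetyl group. C3 sits next to C4 and holds the double bond to the terminal carbon C9.

The step as drawn is `CC(C)[S@:1]([CH2:4][CH:3]=[CH2:9])=[N:2]C(=O)C(F)(F)F>>CC(C)[S:1][N:2](C(=O)C(F)(F)F)[CH2:9][CH:3]=[CH2:4]`.

As drawn, from left to right, this step is a [2,3] rearrangement of an allyl sulfilimine to an N-allyl sulfenamide.

Now the bookkeeping, and I commit to it. C9-N2 forms. C4-S1 breaks. C3-C4 rises to a double bond, and C9-C3 and S1-N2 each drop to a single bond. That is all I can read off the drawing.

Next I take up what a forecaster expected from these structures alone. The forecaster reasoned that no intermediate would form and that the path would run in one stage through a single transition state. The forecaster judged the carbon-sulfur bond long and comparatively weak. It thought the trifluoroacetyl group would make nitrogen a weaker nucleophile and delay C9-N2. So C4-S1 should change first and C9-N2 should lag. The forecaster reasoned that the flexible allyl chain would easily reach the geometry it needed. The transition state should then lie midway between reactant and product. The forecaster argued that the exothermicity and the cyclic electron flow would keep the barrier in check. It expected the trifluoroacetyl group to raise the barrier by dampening nitrogen.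

I leave those expectations there and walk the path from the reactant end. Energies come in now. Unless something else is named, barriers are counted from the minimum at the reactant end of the path and given in electronic energy, in the gas phase, at B3LYP-D3(BJ)/def2-SVP. Talk of bonds needs its definition as well. By bond order is meant the Wiberg bond order in the IAO basis, by charge the IAO charge.

The two bonds to watch are C9-N2 and C4-S1. 25% into the stretch of the path in which the bonds change, the electronic energy at B3LYP-D3(BJ)/def2-SVP in the gas phase stands at 9.4 kcal/mol above the minimum at the reactant end of the path; C9-N2 is 2.55 Å long (bond order 0.08), C4-S1 is 2.04 Å long (0.74).

Where does the transition state lie? The transition state lies at 50% of the stretch of the path in which the bonds change. The blind forecast that the transition state would be central does not hold: judged by how far the bond changes have come at the transition state, 38% on average (under 40% early, over 60% late), the transition state is early; the per cent of the stretch says where it lies on the way, which is another measure.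

Which of the two bonds moves first? The blind forecast that C4-S1 would change before C9-N2 along the path holds: along the path C4-S1 changes before C9-N2. I pin down the two marks on the way. C4-S1 reaches half of its change at 49% of the stretch of the path in which the bonds change, and C9-N2 reaches half of its change at 68% of that stretch.

On the shape of the path, the blind forecast that the path would run in one stage holds: the path has a single stage.

How high is the pass? The climb comes out as a 23.5 kcal/mol barrier in electronic energy above the minimum at the reactant end of the path at ωB97M-V/def2-TZVP//B3LYP-D3(BJ)/def2-SVP in the gas phase. Beside it stands a 12.9 kcal/mol barrier in electronic energy above the minimum at the reactant end of the path at B3LYP-D3(BJ)/def2-SVP in the gas phase. The blind forecast of 20.0 kcal/mol for the barrier in electronic energy above the minimum at the reactant end of the path at B3LYP-D3(BJ)/def2-SVP in the gas phase was 7.1 kcal/mol too high.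

I turn to C9-N2 and C4-S1 once more, on the far side of the pass. 76% into the stretch of the path in which the bonds change, the electronic energy at B3LYP-D3(BJ)/def2-SVP in the gas phase stands at 7.5 kcal/mol above the minimum at the reactant end of the path; C9-N2 is 1.92 Å long (bond order 0.60), C4-S1 is 2.64 Å long (0.18).

From the point at 76% of that stretch the energy has 30.0 kcal/mol yet to fall to the minimum at the product end of the path. Overall the calculation gives a reaction energy of -22.5 kcal/mol in electronic energy between the minima at the two ends of the path at B3LYP-D3(BJ)/def2-SVP in the gas phase. Oxidised sulfur needs a larger basis than def2-SVP. This step's reaction energy is better taken from ωB97M-V/def2-TZVP, which on the same geometries gives -15.1 kcal/mol.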